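Let us begin with what is on the board, the step as drawn: `CO[CH2:5][C@@H:6](C#N)[O:3][CH:7]=[O:9]>>CO/[CH:5]=[CH:6]/C#N.[O:3]=[CH:7][OH:9]`. We read the reactant `CO[CH2:5][C@@H:6](C#N)[O:3][CH:7]=[O:9]` from the left. A methoxy group sits on C5, and C5 also carries H5. The next carbon along, C6, bears the cyano group and the ester oxygen O3. From O3 we go on to C7, the formyl carbon, and C7 is double-bonded to O9. The hydrogen that moves stands on one carbon, the oxygen that leaves stands on its neighbour, and the carbonyl oxygen O9 closes the ester group. The second path starts from `CO[CH2:5][C@H:6](C#N)[O:3][CH:7]=[O:9]`, drawn with the other handedness at C6. The two drawn reactants are mirror images, and either enantiomer can take either path.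

Which bonds change? We mark three on the board as drawn. H5-O9 forms. H5-C5 breaks. C6-O3 breaks. Going round the drawing, C5-C6 gains double-bond character, O3-C7 rises to a double bond and C7-O9 drops to a single bond. The reacting atoms make a ring of six atoms at the transition state on both paths.

Where, then, is the fork? The list of bonds is the same on both paths, and we tell them apart by the alkene that each one leaves. The E-alkene path ends in `CO/[CH:5]=[CH:6]/C#N`, with the methoxy group on C5 and the cyano group on C6 on opposite sides of the new double bond. The Z-alkene path ends in `CO/[CH:5]=[CH:6]\C#N`, with those two groups on one side. Both paths also release `O=CO`, the formic acid that carries H5 away.

Before any energy goes on the board, we ask what one would expect from these structures. One would expect the methoxy group to help the forming double bond on either path, and that help should not separate them. The forecaster reasoned that the geometry of the ring-like transition state would separate them. Toward the E-alkene the methoxy and cyano groups would sit roughly opposite each other around the forming double bond. Toward the Z-alkene they would be brought to one side, and that should cost some repulsion between the oxygen lone pairs of the methoxy group and the nitrogen of the cyano group. The forecaster judged that the thin cyano group would offset part of this. The forecaster expected that the E-alkene path would have the lower barrier, and that a definite gap would separate the two.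

Here the level is ωB97M-V/def2-TZVP//B3LYP-D3(BJ)/def2-SVP in the gas phase, energies are told in electronic energy and a barrier is measured from the reactant at its lowest located minimum, save where something else is named. On the two barriers: the blind forecast that the E-alkene path would have the lower barrier holds: the barrier in electronic energy above the reactant at its lowest located minimum at ωB97M-V/def2-TZVP//B3LYP-D3(BJ)/def2-SVP in the gas phase on the E-alkene path, 55.5 kcal/mol, is lower than that on the Z-alkene path, 56.6 kcal/mol. The blind forecast of 1.2 kcal/mol for the gap by which the E-alkene path would lie below the other, both barriers taken in electronic energy above the reactant at its lowest located minimum at ωB97M-V/def2-TZVP//B3LYP-D3(BJ)/def2-SVP in the gas phase, came out 0.1 kcal/mol too large, which counts as a hit. Side by side, the barrier in electronic energy above the reactant at its lowest located minimum at ωB97M-V/def2-TZVP//B3LYP-D3(BJ)/def2-SVP in the gas phase of the Z-alkene path lies 1.1 kcal/mol above that of the E-alkene path. The E-alkene path is favoured over the Z-alkene path, of the paths computed.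

Now we turn to the saddle points themselves. One definition goes on the board: bond orders are Wiberg bond orders in the IAO basis, at B3LYP-D3(BJ)/def2-SVP. The distances and the progress of each bond come next: the two paths are about the same in the H5-O9 distance, the H5-C5 distance, the C6-O3 distance, the share of its change in bond order that H5-O9 has made, the share of its change in bond order that H5-C5 has made and the share of its change in bond order that C6-O3 has made, all at the transition state. Where does each saddle point stand on its path? The transition state is central in both paths.

We also compare the two sides of each reaction: the reaction energy in electronic energy between the separate, relaxed molecules of the two sides at ωB97M-V/def2-TZVP//B3LYP-D3(BJ)/def2-SVP in the gas phase on the Z-alkene path, 6.7 kcal/mol, is higher than that on the E-alkene path, 4.4 kcal/mol. Next comes a second pair of barriers: the barrier in electronic energy above the reactant at its lowest located minimum at B3LYP-D3(BJ)/def2-SVP in the gas phase on the E-alkene path, 49.3 kcal/mol, and that on the Z-alkene path, 49.8 kcal/mol, are about the same.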